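`[H]/N=[CH:8]/[O:5][C:7](N)=[C:4](C)C`

C4-C8 forms and C8-O5 breaks in `[H]/N=[CH:8]/[O:5][C:7](N)=[C:4](C)C>>[H]/N=[CH:8]/[C:4](C)(C)[C:7](N)=[O:5]`. The bonds that change in this step: a carbon-carbon bond forms, a carbon-oxygen bond breaks, a carbon-oxygen single bond becomes a double bond and a carbon-carbon double bond becomes a single bond; the members of its class, steps that start from one molecule, drawn from a public data set and recomputed here, share this pattern. In the steps of one class the same bonds change and the same ones share an atom; the members have at most 10 non-hydrogen atoms.

The reactant is an open chain with no ring in it. C8 carries one hydrogen and a double bond to a nitrogen that has a hydrogen of its own, and its remaining single bond goes to O5. O5 bridges C8 and C7. Besides O5, C7 bears an amino group, and its double bond goes to C4. C4 carries two methyl groups and has no hydrogen on it. The unit that travels is C8 with its nitrogen, which leaves O5 and ends up on C4. At the saddle point the reacting atoms C4, C7, O5 and C8 form a ring of four atoms. C8-O5 breaks and C4-C8 forms, while C7-O5 rises to a double bond and C7-C4 drops to a single bond. The product is a primary amide: C7 now bears the carbonyl oxygen O5 next to the amino group, and C4 has four carbon neighbours, namely its two methyl groups, C7 and C8.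

Counted from the minimum at the reactant end of the path: electronic energies, gas phase, geometries from B3LYP-D3(BJ)/def2-SVP throughout. The barrier of this step: 44.8 kcal/mol at M06-2X/def2-TZVP; 42.2 kcal/mol at ωB97M-V/def2-TZVP; the move, -2.6 kcal/mol. For that change the class's median is -3.0 kcal/mol over 82 steps computed alike; eight of ten lie between -3.8 kcal/mol and -1.1 kcal/mol; this step lies inside that span. What carries over to a next step computed alike is the barrier at M06-2X/def2-TZVP plus the class's median, with an allowance of 1.9 kcal/mol, as an estimate of the barrier at ωB97M-V/def2-TZVP: eight of ten or more of the counted steps lay inside. This step's own barriers, 44.8 kcal/mol at M06-2X/def2-TZVP and 42.2 kcal/mol at ωB97M-V/def2-TZVP, differ by 2.6 kcal/mol; the sum with the median, 41.8 kcal/mol, is 0.4 kcal/mol off, within the allowance. This step is one of the 82 steps counted.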